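What the forecaster could see were the two drawn reactants, the drawn product, and the bonds that change; it saw no energy, no distance and no bond order from the calculation. The reactants are `CCON` and `CC=O`, and the labelled reaction is `C[CH:9]=[O:5].C[CH2:6][O:8][NH2:7]>>C[CH:9]([OH:5])[O:8][NH:7][CH2:6]C`. Partner A is `C[CH2:6][O:8][NH2:7]`, which bears H7, C6, N7 and O8, and partner B is `C[CH:9]=[O:5]`, which bears O5 and C9. Read off the drawings, three bonds form: C6-N7, C9-O8 and O5-H7. Two bonds break: C6-O8 and N7-H7. The ethyl carbon C6 therefore leaves O8 for the neighbouring N7, O8 becomes attached to the aldehyde carbon C9, and H7 passes from N7 to the carbonyl oxygen O5. The product `C[CH2:6][NH:7][O:8][CH:9](C)[OH:5]` carries a hydroxyl group on C9.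

The forecaster reasoned that the migration of the saturated carbon between two directly bonded heteroatoms would be the difficult part. It reasoned that C6 would be only partly bonded to each of them at the saddle point, and that a saturated carbon should be a poor migrating group. The forecaster thought that the handing over of H7 would itself be an awkward event. Coupling all the changes into one transition state should, in the forecaster's view, leave no single bond change with its ideal geometry, so a barrier above those of ordinary carbonyl additions was expected. For C9-O8 the forecaster expected a bond clearly forming but still long, since it reasoned that O8 would become nucleophilic only as C6 departs. The proton was expected to sit between N7 and O5, somewhat beyond the midpoint of its transfer. The forecaster assumed that forming and breaking would be roughly balanced and that the product would not lie strongly below the reactants, so the transition state should be central.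

Geometry comes before energy in the computed results. In the optimised saddle point the reacting atoms form a ring of six atoms. The migrating carbon shows a C6-N7 distance of 1.89 Å at the transition state and a C6-O8 distance of 1.89 Å. Between the two partners the contact to the aldehyde carbon appears as a C9-O8 distance of 2.23 Å. On this length, the forecast of 1.95 Å for C9-O8 was 0.28 Å too short. The proton is found with an N7-H7 distance of 1.04 Å and an O5-H7 distance of 1.83 Å. The forecast of 1.30 Å for O5-H7 was 0.53 Å too short.

For the electronic side a convention is needed: charges are IAO charges and bond orders are Wiberg bond orders in the IAO basis, at B3LYP-D3(BJ)/def2-SVP. Around the migrating carbon, C6-O8 stands at 62% of its change in bond order at the transition state, and C6-N7 stands at 44% of its change in bond order. For the link between the partners, C9-O8 stands at 17% of its change in bond order. For the proton, N7-H7 stands at 7% of its change in bond order, and O5-H7 stands at 5% of its change in bond order. Over the whole set, the several forming and breaking bonds have made 27% of their change in bond order on average. As to where the saddle point lies along the path, the blind forecast that the transition state would be central does not hold: the saddle point is early.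

The energies remain, and here energies are given in electronic energy at M06-2X/def2-TZVP//B3LYP-D3(BJ)/def2-SVP in the gas phase, unless something else is named, and a barrier is counted from the complex of the two partners. A decomposition into the two partners is available, in which the 81.1 kcal/mol of electronic energy to distort partner A, the 2.0 kcal/mol of electronic energy to distort partner B and the electronic interaction energy of -17.0 kcal/mol between them add up to the barrier of 66.1 kcal/mol in electronic energy above the separated molecules at B3LYP-D3(BJ)/def2-SVP in the gas phase. Across the step the calculation finds a reaction energy of -16.1 kcal/mol in electronic energy between the minima at the two ends of the path at M06-2X/def2-TZVP//B3LYP-D3(BJ)/def2-SVP in the gas phase. At this level, and between these minima, the product lies further below the reactants than the forecaster assumed. The climb to the saddle point comes out as a barrier of 78.7 kcal/mol in electronic energy above the complex of the two partners at M06-2X/def2-TZVP//B3LYP-D3(BJ)/def2-SVP in the gas phase. Concerning that height, the blind forecast of 58.0 kcal/mol for the barrier in electronic energy above the complex of the two partners at M06-2X/def2-TZVP//B3LYP-D3(BJ)/def2-SVP in the gas phase was 20.7 kcal/mol too low.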